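`CS(=O)(=O)[N:6]=[N+:2]=[N-:1].C1CC([CH:7]=[CH2:9])C1`

I begin with the ring of atoms in which the bonds change: at the saddle point the reacting atoms N6, N2, N1, C7 and C9 form a ring of five atoms. Now the step as drawn: `CS(=O)(=O)[N:6]=[N+:2]=[N-:1].C1CC([CH:7]=[CH2:9])C1>>CS(=O)(=O)[N:6]1[N:2]=[N:1][C@H:7](C2CCC2)[CH2:9]1`.

The step drawn here, read from left to right, is a 1,3-dipolar cycloaddition of an azide to an alkene.

I read the left side first. N6 carries the methanesulfonyl group. The chain runs from N6 through N2 to N1. N2 bears the positive formal charge and N1 the negative one. In the alkene, C7 carries the cyclobutyl group and C9 is the methylene end. Two bonds form: N6-C9 and N1-C7. C9-C7 drops to a single bond. N6-N2 drops to a single bond as well.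

Now I fix the geometry. The saddle point and the minima on both sides were optimised at B3LYP-D3(BJ)/def2-SVP, and every other level is a single point on those geometries. The level is B3LYP-D3(BJ)/def2-SVP in the gas phase, the energies are given in electronic energy and a barrier is counted from the separated molecules, unless something else is named.

Some questions stay open for me. What does going to each of the other levels do to the barrier? How high is the barrier at each level? What does the reaction energy come to at each level?

I take the shifts first, and I stay on the same basis set to start: going from B3LYP-D3(BJ)/def2-SVP to B3LYP/def2-SVP//B3LYP-D3(BJ)/def2-SVP, in electronic energy in the gas phase, raises the barrier, counted from the separated molecules, by 9.4 kcal/mol. Next I change the basis set alone: going from B3LYP-D3(BJ)/def2-SVP to B3LYP-D3(BJ)/6-31G(d)//B3LYP-D3(BJ)/def2-SVP, in electronic energy in the gas phase, moves the barrier, counted from the separated molecules, by 0.7 kcal/mol: the two values count as about the same. Then I change the functional and stay on that basis set: going from B3LYP-D3(BJ)/def2-SVP to M06-2X/6-31G(d)//B3LYP-D3(BJ)/def2-SVP, in electronic energy in the gas phase, raises the barrier, counted from the separated molecules, by 4.1 kcal/mol. I keep that functional and change the basis set: going from B3LYP-D3(BJ)/def2-SVP to M06-2X/def2-TZVP//B3LYP-D3(BJ)/def2-SVP, in electronic energy in the gas phase, raises the barrier, counted from the separated molecules, by 10.2 kcal/mol. My last stop is another functional on that basis set: going from B3LYP-D3(BJ)/def2-SVP to PBE0-D3(BJ)/def2-TZVP//B3LYP-D3(BJ)/def2-SVP, in electronic energy in the gas phase, raises the barrier, counted from the separated molecules, by 5.1 kcal/mol.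

Now the barriers themselves, in the same order, starting from the geometry's own level: on the geometries optimised at B3LYP-D3(BJ)/def2-SVP, the saddle point's and those of the minima on both sides, the barrier in electronic energy above the separated molecules in the gas phase comes to 10.9 kcal/mol at B3LYP-D3(BJ)/def2-SVP, 20.3 kcal/mol at B3LYP/def2-SVP, 10.2 kcal/mol at B3LYP-D3(BJ)/6-31G(d), 15.0 kcal/mol at M06-2X/6-31G(d), 21.1 kcal/mol at M06-2X/def2-TZVP and 16.0 kcal/mol at PBE0-D3(BJ)/def2-TZVP.

The right side is the product `CS(=O)(=O)N1C[C@@H](C2CCC2)N=N1`, and I turn to the reaction energies. I start from the geometry's own level, with a -30.1 kcal/mol reaction energy at B3LYP-D3(BJ)/def2-SVP in the gas phase, in electronic energy, between the separate, relaxed molecules of the two sides. Next on my list stands a -21.5 kcal/mol reaction energy at B3LYP/def2-SVP//B3LYP-D3(BJ)/def2-SVP in the gas phase, in electronic energy, between the separate, relaxed molecules of the two sides. Then comes a -31.5 kcal/mol reaction energy at B3LYP-D3(BJ)/6-31G(d)//B3LYP-D3(BJ)/def2-SVP in the gas phase, in electronic energy, between the separate, relaxed molecules of the two sides. I write down a -37.0 kcal/mol reaction energy at M06-2X/6-31G(d)//B3LYP-D3(BJ)/def2-SVP in the gas phase, in electronic energy, between the separate, relaxed molecules of the two sides. After that I note a -28.4 kcal/mol reaction energy at M06-2X/def2-TZVP//B3LYP-D3(BJ)/def2-SVP in the gas phase, in electronic energy, between the separate, relaxed molecules of the two sides. I close with a -31.0 kcal/mol reaction energy at PBE0-D3(BJ)/def2-TZVP//B3LYP-D3(BJ)/def2-SVP in the gas phase, in electronic energy, between the separate, relaxed molecules of the two sides.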